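How high is the barrier of the step below, and how far does its number move with the level of theory and the medium?

The step as drawn is `Clc1ccccc1[N:3]=[N+:8]=[N-:4].O=[N+]([O-])[C:2]1=[CH:5]CCC1>>O=[N+]([O-])[C@:2]12CCC[C@H:5]1[N:3](c1ccccc1Cl)[N:8]=[N:4]2`. C2 carries the nitro group, and C5 carries one hydrogen. Both are atoms of a five-membered carbon ring, and the double bond of that ring joins them. In the azide, N3 carries the chlorophenyl ring, whose chlorine stands ortho to the azide group. N8 is the central nitrogen and N4 the terminal one. Two bonds form, N3-C5 and N4-C2, and C5-C2 and N3-N8 each drop to a single bond. The product has a new five-membered ring of three nitrogens and two carbons, fused to the carbon ring.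

As drawn, from left to right, this step is a 1,3-dipolar cycloaddition of an azide to an alkene.

The forecaster reasoned that the nitro group on C2 should make the double bond strongly electron poor. It thought this group should narrow the frontier gap and lower the barrier against an unactivated alkene. It expected the ring to hold the alkene in a geometry suited to the approach. Substitution at C2 and the lost conjugation of the azide unit with the chlorophenyl ring should cost something at the transition state. Trading two pi bonds for two sigma bonds should release energy, and the fused bicycle and lost conjugation should temper that gain.

Unless something else is named, an energy here is an electronic energy at ωB97M-V/def2-TZVP on geometries from B3LYP-D3(BJ)/def2-SVP in the gas phase and a barrier is counted from the separated molecules. The calculation gives a 13.1 kcal/mol barrier at ωB97M-V/def2-TZVP//B3LYP-D3(BJ)/def2-SVP in the gas phase, in electronic energy, above the separated molecules. For this climb, the blind forecast of 19.0 kcal/mol for the barrier in electronic energy above the separated molecules at ωB97M-V/def2-TZVP//B3LYP-D3(BJ)/def2-SVP in the gas phase lies 5.9 kcal/mol over the calculated value.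

Next comes the level of theory. The barrier in electronic energy above the separated molecules in the gas phase, always with the saddle point and the minima on both sides as optimised at B3LYP-D3(BJ)/def2-SVP, comes to 8.7 kcal/mol at B3LYP-D3(BJ)/def2-SVP, 17.5 kcal/mol at B3LYP/6-31G(d), 16.5 kcal/mol at M06-2X/def2-TZVP, 16.6 kcal/mol at ωB97X-D/def2-TZVP and 13.1 kcal/mol at ωB97M-V/def2-TZVP. In electronic energy in the gas phase, the change from B3LYP-D3(BJ)/def2-SVP to B3LYP/6-31G(d)//B3LYP-D3(BJ)/def2-SVP raises the barrier, counted from the separated molecules, by 8.8 kcal/mol. Likewise, in electronic energy in the gas phase, the change from B3LYP-D3(BJ)/def2-SVP to M06-2X/def2-TZVP//B3LYP-D3(BJ)/def2-SVP raises the barrier, counted from the separated molecules, by 7.8 kcal/mol. In the same way, in electronic energy in the gas phase, the change from B3LYP-D3(BJ)/def2-SVP to ωB97X-D/def2-TZVP//B3LYP-D3(BJ)/def2-SVP raises the barrier, counted from the separated molecules, by 7.9 kcal/mol.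

The surrounding medium is the last thing to vary. Going from the gas phase to a conductor-like polarizable continuum model of acetonitrile at B3LYP-D3(BJ)/def2-SVP, in electronic energy, moves the barrier, counted from the separated molecules, by 0.1 kcal/mol: the two values count as about the same. Similarly, going from the gas phase to the SMD (solvation model based on density) continuum model of acetonitrile at B3LYP-D3(BJ)/def2-SVP, in electronic energy, moves the barrier, counted from the separated molecules, by 0.8 kcal/mol: the two values count as about the same. Going from the gas phase to a conductor-like polarizable continuum model of toluene at B3LYP-D3(BJ)/def2-SVP, in electronic energy, moves the barrier, counted from the separated molecules, by 0.1 kcal/mol: the two values count as about the same. Likewise, going from the gas phase to the SMD (solvation model based on density) continuum model of toluene at B3LYP-D3(BJ)/def2-SVP, in electronic energy, moves the barrier, counted from the separated molecules, by 0.1 kcal/mol: the two values count as about the same.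

The step leads on to the product. It has a reaction energy of -27.6 kcal/mol at ωB97M-V/def2-TZVP//B3LYP-D3(BJ)/def2-SVP in the gas phase, in electronic energy, between the minima at the two ends of the path. It shows a reaction energy of -21.6 kcal/mol at B3LYP-D3(BJ)/def2-SVP in the gas phase, in electronic energy, between the minima at the two ends of the path. It also reaches a reaction energy of -34.7 kcal/mol at ωB97M-V/def2-TZVP//B3LYP-D3(BJ)/def2-SVP in the gas phase, in electronic energy, between the separate, relaxed molecules of the two sides. The blind forecast of -24.0 kcal/mol for the reaction energy in electronic energy between the separate, relaxed molecules of the two sides at ωB97M-V/def2-TZVP//B3LYP-D3(BJ)/def2-SVP in the gas phase lies 10.7 kcal/mol over the calculated value.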